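`C[CH:1](C)[C:9](C)(C)[CH:3]=O`

Four atoms make the ring in which everything changes: C1, H1, C3 and C9. What does the drawn reactant `C[CH:1](C)[C:9](C)(C)[CH:3]=O` put on them? C1 carries H1 and two methyl groups. C9 carries two methyl groups and the aldehyde carbon C3. On the product side stand `C[C:1](C)=[C:9](C)C` and `[CH2:3]=O`. Read against the reactant, C1-H1 breaks, C9-C3 breaks, C3-H1 forms, and C9-C1 rises to a double bond. What has to be known next is how each of these bonds looks at the saddle point, and whose numbers are being quoted.

The energies are electronic energies at B3LYP-D3/TZVP in the gas phase, each side as the set optimised it, each molecule on its own: the energies and the saddle point come from the RGD1 data set, which assigned the saddle point to this reaction with a trained classifier and reports no path followed from it at a DFT level. Ours are the bond orders (Wiberg, IAO basis) and the IAO charges, at B3LYP-D3(BJ)/def2-SVP on the set's geometries.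

How long are the three bonds that form or break? The optimised saddle point has C3-H1 at 1.22 Å and C1-H1 at 1.71 Å and C9-C3 at 1.69 Å at the transition state. Where does that place H1 between its two carbons? On the lengths, C3-H1 at the transition state, 1.22 Å, is shorter than C1-H1, 1.71 Å. Distances alone do not tell what share of its change each bond has made, and that is the next thing to ask. For the hydrogen's old bond, C1-H1 has made 79% of its change in bond order at the transition state, and for its new one, C3-H1 has made 72% of its change in bond order. What of the carbon-carbon bond that releases the aldehyde carbon? Here C9-C3 has made 26% of its change in bond order. Set against the hydrogen's bonds, at the transition state, C1-H1 is further along than C9-C3, and at the transition state, C9-C3 is less advanced than C3-H1. Has the alkene bond appeared in the bond orders? The calculation finds a C9-C1 bond order of 1.09 at the transition state. Which side does the saddle point look like overall? By the average, the three forming and breaking bonds have made 59% of their change in bond order on average, and this is a central transition state.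

Only now the energies. How high is the climb? It comes out as a barrier of 64.9 kcal/mol above the reactant. How do the two sides compare? The computed answer is a reaction energy of 26.8 kcal/mol. For the way back, the alkene and formaldehyde face a 38.1 kcal/mol reverse barrier above the separate products.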